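Start with the ring of atoms in which the bonds change, and put the whole reaction in front of you: `[CH2:4]=[N+:6]=[N-:7].O=C1N(C2CC2)C(=O)[CH:5]=[CH:3]1>>O=C1N(C2CC2)C(=O)[C@@H:5]2[N:7]=[N:6][CH2:4][C@H:3]12`. Which atoms make up that ring? At the transition state you have five reacting atoms: C4, N6 and N7 from `C=[N+]=[N-]`, and C3 and C5 from `O=C1C=CC(=O)N1C1CC1`.

Take the three-atom chain on its own. C4 stands at one end with its two hydrogens, N6 in the middle with a formal plus charge, and N7 at the other end with a formal minus charge. Now look at the partner. Its five-membered imide ring holds two carbonyl groups, a cyclopropyl group on the ring nitrogen, and the carbon-carbon double bond C3-C5. Each of C3 and C5 bears one hydrogen and one carbonyl carbon.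

What has to happen? The two ends of the chain meet the two ends of the double bond. C4-C3 forms, and N7-C5 forms, in the same step. The middle atom N6 makes no new bond. C4-N6 drops to a single bond, and C3-C5 drops to a single bond. What do you get? Read the product: C4 now sits between C3 and N6, N7 sits between N6 and C5, and a new ring shares C3 and C5 with the imide ring. The formal charges of the chain are gone, and the cyclopropyl group and both carbonyl groups stand as they stood.

So how high is the barrier for this step, and how far does it differ from one setting to the next?

No structure was relaxed in a solvent: each number there rests on single points at the gas-phase geometries and is set against the gas phase; energies are electronic, at B3LYP-D3(BJ)/def2-SVP, the barrier counted from the complex of the two partners; 0.5 kcal/mol or less counts as about the same. For this step the calculation finds a barrier of 10.8 kcal/mol in the gas phase. In the conductor-like model acetonitrile lowers the barrier by 2.7 kcal/mol and toluene lowers it by 1.5 kcal/mol. In SMD acetonitrile lowers the barrier by 2.5 kcal/mol and toluene lowers it by 1.0 kcal/mol. For each solvent the two continuum models, the conductor-like one and SMD, give barriers within 0.5 kcal/mol of each other. By charge is meant the IAO charge. The labelled atoms are, as drawn, C4, N6 and N7 of the chain and C3 and C5 of the imide ring: at them C4-C3 and N7-C5 form, C4-N6 and C3-C5 drop to single bonds, and N6-N7 is drawn double on both sides of the arrow. Signs aside, the labelled atoms bear 0.23 e less charge at the transition state than at the reactant end of the path. In every 100 steps computed alike whose labelled atoms bear over 0.10 e less charge, signs aside, at the transition state, acetonitrile in the conductor-like model lowers the barrier in 31, raises it in 33 and leaves it about the same in 36: this step belongs to the 31 with the lower barrier; in SMD acetonitrile lowers this step's barrier.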